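In `[CH3:8][OH:7].COC(=O)OC[C:3](C)=[O:9]>>[CH2:8]=[O:7].COC(=O)OC[C@H:3](C)[OH:9]`, you have to make H8-C3 and H7-O9 and break H8-C8 and O7-H7. The step drawn here, read from left to right, is an uncatalysed transfer of two hydrogens from an alcohol to a carbonyl group. What is the alcohol? It is methanol: C8 carries H8 and two other hydrogens, and O7 carries H7. What is the carbonyl partner? It is a ketone, with C3 doubly bonded to O9. Besides O9, C3 bears a methyl group and a methylene group. That methylene group is joined through an oxygen to a carbonate, whose other ester oxygen carries a second methyl group. Which atoms of the alcohol give up hydrogen? You can see that they are neighbours, C8 and O7. What is new on the right? C8-O7 rises to a double bond, and C8, now with two hydrogens, belongs to formaldehyde. C3-O9 drops to a single bond. C3 now bears the former H8 and O9 now bears the former H7, which makes the ketone a secondary alcohol. With four different groups on it, C3 is a stereocentre, drawn as one enantiomer. Both barriers count from the separated molecules, at B3LYP-D3(BJ)/def2-SVP in the gas phase, with geometries and harmonic frequencies of that level; in this class two molecules meet at the saddle point. The zero-point energy is the vibrational energy left at absolute zero; the saddle point's share less the starting point's is added to the electronic barrier. In electronic energy the barrier is 22.0 kcal/mol, with zero-point energy 19.6 kcal/mol: this step's correction comes to -2.4 kcal/mol. The class is counted over 131 steps: their median correction is -2.4 kcal/mol, and four in five of them fall between -2.9 kcal/mol and -2.0 kcal/mol; the step told here lies inside that range. A margin of 0.5 kcal/mol around the electronic barrier less 2.4 kcal/mol took in at least four in five of these steps: keep it for a further step. Checked on this step itself: 19.6 kcal/mol from the rule, 19.6 kcal/mol from the calculation, a distance of 0.0 kcal/mol, inside the margin. On the same geometries the more reliable ωB97M-V/def2-TZVP gives this step an electronic barrier of 31.5 kcal/mol.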